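The ring of `C[C:1]1=[C:6](F)[CH2:7][S:5](=O)(=O)[CH2:4]1` has five atoms: S5, which carries two oxygens, and the four carbons C1, C6, C7 and C4. A methyl group sits on C1 and a fluorine sits on C6, and these two ring carbons share the double bond of the ring. The remaining two ring carbons are methylene groups: C4 is joined to C1, C7 is joined to C6, and both are bonded to S5. The reacting atoms therefore carry their substituents next to the bonds that break and on neither methylene carbon. The whole step is `C[C:1]1=[C:6](F)[CH2:7][S:5](=O)(=O)[CH2:4]1>>C[C:1]([C:6](F)=[CH2:7])=[CH2:4].O=[S:5]=O`. C4-S5 and C7-S5 break, and S5 leaves with its two oxygens. C1-C4 rises to a double bond, C7-C6 rises to a double bond, and C6-C1 drops to a single bond. The products are the diene `C=C(C)C(=C)F` and sulfur dioxide, `O=S=O`.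

From these structures one would expect both carbon-sulfur bonds to stretch in a single motion, with no intermediate on the way. The forecaster pictured one transition state and one stage of change. The forecaster reasoned that the methyl group on C1 would stabilize the double bond growing between C1 and C4. It concluded that C4-S5 should change before C7-S5. The fluorine on C6 was expected to hold C7 back a little, and the two bonds should still belong to one motion. The forecaster assumed that the diene and sulfur dioxide would lie above the ring in electronic energy, and that the transition state would be central. The forecaster judged the height of the barrier from unsubstituted rings of this kind; the methyl group should lower it slightly, and the fluorine should raise it slightly.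

Two conventions apply to everything along the path. Unless something else is named, an energy here is an electronic energy at B3LYP-D3(BJ)/def2-SVP in the gas phase, and a barrier is counted from the minimum at the reactant end of the path. Bond orders are Wiberg bond orders in the IAO basis.

What there is to look at in the molecule is S5 and its two bonds to the methylene carbons. 1% into the stretch of the path in which the bonds change, the electronic energy at B3LYP-D3(BJ)/def2-SVP in the gas phase stands at 5.9 kcal/mol above the minimum at the reactant end of the path; C7-S5 is 1.87 Å long (bond order 0.70), C4-S5 is 1.87 Å long (0.71).

Where does the transition state lie? The transition state comes at 49% of the stretch of the path in which the bonds change. How high is it? The calculation gives a barrier of 20.0 kcal/mol in electronic energy above the minimum at the reactant end of the path at B3LYP-D3(BJ)/def2-SVP in the gas phase. Beside it stands a barrier of 33.9 kcal/mol in electronic energy above the minimum at the reactant end of the path at ωB97M-V/def2-TZVP//B3LYP-D3(BJ)/def2-SVP in the gas phase. On the height of the climb, the blind forecast of 33.0 kcal/mol for the barrier in electronic energy above the minimum at the reactant end of the path at B3LYP-D3(BJ)/def2-SVP in the gas phase lies 13.0 kcal/mol over the calculated value. The blind forecast that the transition state would be central holds: judged by how far the bond changes have come, the transition state is central. As for the form of the path, the forecast that the path would run in one stage holds: along the path the bonds change in one stage.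

The next thing to look at is the midpoint of each carbon-sulfur bond. C4-S5 is half changed at 45% of the stretch of the path in which the bonds change. C7-S5 is half changed at 50% of that stretch. Concerning the sequence of these two bonds, the blind forecast that C4-S5 would change before C7-S5 along the path does not hold: along the path C4-S5 and C7-S5 change together.

How far have the two bonds to S5 stretched near the product end of the path? 97% into the stretch of the path in which the bonds change, the electronic energy at B3LYP-D3(BJ)/def2-SVP in the gas phase stands at 7.0 kcal/mol above the minimum at the reactant end of the path; C7-S5 is 2.76 Å long (bond order 0.08), C4-S5 is 2.86 Å long (0.05).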